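The methyl member: `Cl[C:5]([CH:4]=[C:10]=[O:3])=[O:6].C[CH:9]=[O:8]>>C[C@H:9]1[O:6][C:5](Cl)=[CH:4][C:10](=[O:3])[O:8]1`. The hydrogen member: `Cl[C:5]([CH:4]=[C:10]=[O:3])=[O:6].[CH2:9]=[O:8]>>Cl[C:5]1=[CH:4][C:10](=[O:3])[O:8][CH2:9][O:6]1`.

Taken from left to right as drawn, the one reaction is a [4+2] cycloaddition of an alpha-oxoketene with a carbonyl compound to a 1,3-dioxin-4-one and so is the other.

The one change sits on C9: the methyl member carries a methyl group there, the hydrogen member a hydrogen. On the left-hand side of each reaction stand two molecules: the alpha-oxoketene, with C5 bearing chlorine and O6 and joined through C4 to the ketene carbon C10 and its O3, and the carbonyl partner, C9 double-bonded to O8, acetaldehyde for the methyl member and formaldehyde for the hydrogen member. On the right-hand side stands one molecule, a six-membered ring of O6, C5, C4, C10, O8 and C9. The new bonds are O6-C9 and C10-O8. No bond is lost outright. O6-C5, C4-C10 and C9-O8 each drops to a single bond, and C5-C4 rises to a double bond. On both sides the changed group stands directly on C9, an atom whose bonds change; in the ring, C9 lies between O6 and O8.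

A difference of 1.0 kcal/mol or less is too close to call; above that, the lower reaction energy is the more negative or less positive one; a reaction energy is, for both members, the difference between the separate, relaxed molecules of the two sides, left-hand side subtracted from right-hand side; neither the level nor the medium changes: each number is a reaction energy at B3LYP-D3(BJ)/def2-SVP in the gas phase; the structures of reactants and products were optimised once, at B3LYP-D3(BJ)/def2-SVP, and their harmonic frequencies come from that level too; free energy is meant at 298.15 K, with each molecule as an ideal gas at 1 atm; a product that is one molecule has less free motion than the two reactants had, and only the free energy counts that loss of entropy.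

The methyl member's reaction energy in electronic energy amounts to -22.5 kcal/mol, the hydrogen member's to -24.5 kcal/mol; the hydrogen member's reaction energy is the lower of the two, by 2.0 kcal/mol.

The methyl member has a reaction energy of -3.2 kcal/mol in free energy, the hydrogen member one of -5.7 kcal/mol: the hydrogen member is lower in reaction energy by 2.5 kcal/mol.

Run the hydrogen member's reaction forwards and the methyl member's backwards, on paper: the energy of that exchange is the hydrogen member's reaction energy less the methyl member's.

As the kind of energy changes, the methyl member's reaction energy shifts by +19.3 kcal/mol, the hydrogen member's by +18.8 kcal/mol; with its sign, the difference is -2.0 kcal/mol before and -2.5 kcal/mol after the change, 0.5 kcal/mol apart.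

For this class the count runs over 824 pairs, which draw on 468 reactions: 0.4 kcal/mol is the median size of a difference's change, 19.7 kcal/mol that of a reaction energy's shift; in eight pairs out of ten the change is 0.8 kcal/mol or less; 551 pairs can be ranked in electronic energy, and in free energy the ranking is unchanged in 498, reversed in 3 and lost, as too close, in 50; that count includes this pair.

On a further pair from this class, take the difference in free energy to be its value in electronic energy: within 0.8 kcal/mol of that value eight times out of ten; the lower member stays the lower in 498 of 551 pairs that can be ranked; for a single reaction energy the median shift is 19.7 kcal/mol, two times the difference's 0.4 kcal/mol or more; the accuracy of the harmonic treatment is not what these counts test.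

For this pair the rule is off by 0.5 kcal/mol, a miss within the 0.8 kcal/mol that covers eight pairs in ten; in electronic energy as in free energy, the lower reaction energy belongs to the hydrogen member.

How often such an estimate holds was counted on some computed cases of the class; for further cases it may hold less often.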